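Start with what sits on the reacting atoms in `O=C(c1cccc([C:5]#[N+:7][S-:1])c1)C(F)(F)F.CO[CH:6]=[CH2:8]>>CO[C@H:6]1[S:1][N:7]=[C:5](c2cccc(C(=O)C(F)(F)F)c2)[CH2:8]1`. C5 carries the aryl ring, and the trifluoroacetyl group stands on that ring meta to C5. C5 is triple-bonded to N7, which is bonded to S1. N7 holds the positive formal charge and S1 the negative one. In the alkene, C6 bears the methoxy group, while C8 is a bare methylene end. Two bonds form, C5-C8 and S1-C6, while C8-C6 drops to a single bond and C5-N7 drops to a double bond. The product `CO[C@@H]1CC(c2cccc(C(=O)C(F)(F)F)c2)=NS1` is a five-membered ring with sulfur and nitrogen next to each other.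

As drawn, from left to right, this step is a 1,3-dipolar cycloaddition of a nitrile sulfide to an alkene.

The forecaster reasoned that the aryl ring with its trifluoroacetyl group would pull electron density out of the dipole. The forecaster expected the methoxy group to polarise the alkene, with C8 as the nucleophilic end and C6 as the partly positive one. The forecaster reasoned that pairing C8 with C5 and C6 with S1 would match charge and orbitals at once. Such a matched pairing should ease the climb. The forecaster reasoned that two pi bonds would be traded for two sigma bonds and that the unstable dipole would be consumed. The product ring should be relaxed, but the carbon-sulfur bond should give less than a carbon-oxygen bond would. The reaction energy should therefore be strongly negative.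

Unless something else is named, an energy here is an electronic energy at ωB97M-V/def2-TZVP on geometries from B3LYP-D3(BJ)/def2-SVP in the gas phase, and a barrier is counted from the separated molecules.

The climb to the saddle point comes out as a 7.8 kcal/mol barrier in electronic energy above the separated molecules at ωB97M-V/def2-TZVP//B3LYP-D3(BJ)/def2-SVP in the gas phase. The blind forecast of 9.0 kcal/mol for the barrier in electronic energy above the separated molecules at ωB97M-V/def2-TZVP//B3LYP-D3(BJ)/def2-SVP in the gas phase was 1.2 kcal/mol too high, which counts as a hit.

The vibrations of the molecules enter next, and the step then shows an 8.3 kcal/mol barrier in electronic energy with zero-point energy above the separated molecules at ωB97M-V/def2-TZVP//B3LYP-D3(BJ)/def2-SVP in the gas phase. The enthalpy of activation is the heat content of the saddle point minus that of the starting molecules, with vibrational and thermal energy included. This step has an 8.1 kcal/mol barrier in enthalpy above the separated molecules at ωB97M-V/def2-TZVP//B3LYP-D3(BJ)/def2-SVP in the gas phase. Next comes a 20.4 kcal/mol barrier in free energy (harmonic, 1 atm) above the separated molecules at ωB97M-V/def2-TZVP//B3LYP-D3(BJ)/def2-SVP in the gas phase. A different handling of the soft vibrations gives a 21.3 kcal/mol barrier in free energy (low modes after Grimme, 1 atm) above the separated molecules at ωB97M-V/def2-TZVP//B3LYP-D3(BJ)/def2-SVP in the gas phase. A change of standard state leads to an 18.5 kcal/mol barrier in free energy (harmonic, 1 M) above the separated molecules at ωB97M-V/def2-TZVP//B3LYP-D3(BJ)/def2-SVP in the gas phase. With both changes in place, the step shows a 19.5 kcal/mol barrier in free energy (low modes after Grimme, 1 M) above the separated molecules at ωB97M-V/def2-TZVP//B3LYP-D3(BJ)/def2-SVP in the gas phase.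

So far every count began at the separated molecules. A second count gives the step a 14.7 kcal/mol barrier in electronic energy above the complex of the two partners at ωB97M-V/def2-TZVP//B3LYP-D3(BJ)/def2-SVP in the gas phase. The matching free-energy entry is a 15.6 kcal/mol barrier in free energy (low modes after Grimme, 1 M) above the complex of the two partners at ωB97M-V/def2-TZVP//B3LYP-D3(BJ)/def2-SVP in the gas phase.

The path ends with a -46.1 kcal/mol reaction energy in electronic energy between the minima at the two ends of the path at ωB97M-V/def2-TZVP//B3LYP-D3(BJ)/def2-SVP in the gas phase. The geometry method gives a -35.3 kcal/mol reaction energy in electronic energy between the minima at the two ends of the path at B3LYP-D3(BJ)/def2-SVP in the gas phase. The step also has a -53.1 kcal/mol reaction energy in electronic energy between the separate, relaxed molecules of the two sides at ωB97M-V/def2-TZVP//B3LYP-D3(BJ)/def2-SVP in the gas phase. The blind forecast of -48.0 kcal/mol for the reaction energy in electronic energy between the separate, relaxed molecules of the two sides at ωB97M-V/def2-TZVP//B3LYP-D3(BJ)/def2-SVP in the gas phase was 5.1 kcal/mol too high.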